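Begin at the reactant end of the path, before any bond has started to change. What lies there? A single molecule, `C[C:10]1=[C:8](Oc2ccccc2)[O:9][C:7](=[O:6])[C:2]1=[O:3]`, with a five-membered ring of four carbons and one oxygen.

How are the ring atoms joined? Going round the ring, the atoms are C10, C8, O9, C7 and C2, and C2 closes back onto C10. The one carbon-carbon double bond of the ring is C10-C8.

What becomes of this molecule? The reaction as drawn is `C[C:10]1=[C:8](Oc2ccccc2)[O:9][C:7](=[O:6])[C:2]1=[O:3]>>C[C:10]([C:8](Oc1ccccc1)=[O:9])=[C:2]=[O:3].[C-:7]#[O+:6]`.

As drawn, from left to right, this step is a loss of carbon monoxide from a furan-2,3-dione to an alpha-oxoketene.

What do the reacting atoms carry? C7 bears O6 as a carbonyl oxygen and sits between the ring oxygen O9 and C2. C2 bears O3 as a second carbonyl oxygen, so the two carbonyl carbons stand side by side in the ring. C8 bears the phenoxy group and is also bonded to O9, so two oxygens sit on this carbon. C10 bears the methyl group. Neither the methyl group nor the phenoxy group is touched by any bond that changes.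

Which bonds break? Two do, O9-C7 and C7-C2, and both are bonds of the ring. These are the two bonds that hold C7 in place, so C7 leaves with O6 as one small molecule, `[C-]#[O+]`. No new bond forms between atoms that were apart, and the ring is open once both are gone.

What happens to the bonds that stay? O9-C8 rises to a double bond, which makes O9 a carbonyl oxygen on C8. C10-C8 drops to a single bond. C2-C10 rises to a double bond. C7-O6 is drawn double in the ring compound and triple in the small molecule, with a formal minus charge on C7 and a formal plus charge on O6. C2-O3 is drawn double on both sides of the reaction.

What stands at the product end? The open chain `C[C:10](=[C:2]=[O:3])[C:8](=[O:9])Oc1ccccc1`. Its C10 still bears the methyl group and now carries a chain of two double bonds running through C2 to O3. Its C8 is the carbon of a phenyl ester group, with O9 as the carbonyl oxygen and the phenoxy group still in place.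

A bond's progress is the share made of its change in Wiberg bond order from end to end of the path; the energies, electronic, in the gas phase, at B3LYP-D3(BJ)/def2-SVP, count from the minimum at the reactant end of the path. 20.6 kcal/mol up to the saddle point, +9.3 kcal/mol from end to end of the path. The saddle point in numbers: O9-C7 2.12 Å (bond order 0.21) and C7-C2 2.00 Å (bond order 0.41).

At the saddle point the two breaking bonds have come 66% of their way on the mean; its class, 158 steps computed alike, has a median of 69%, with eight of ten from 65% to 74%: this step lies at the lower edge of that span, within a point of its end. Up to a reaction energy of +18.8 kcal/mol, their median, these steps make up the less uphill half, with saddle points at a median of 67%; the other half at 72%: in this class the bonds have come less far at the saddle points of the less uphill steps; this step is of the less uphill half. Beside two other classes computed alike, from the most downhill on, each with its median reaction energy and the median of how far the bonds have come at its saddle points: an epoxidation of an alkene by a peracid (the Prilezhaev reaction), 120 steps: -52.6 kcal/mol, 28%; a 1,3-dipolar cycloaddition of an azide to an alkene, 434 steps: -21.0 kcal/mol, 35%; this step's class, 158 steps: +18.8 kcal/mol, 69%.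

Of every 100 steps of this step's class 78 have the bond in O9-C7's place further along at the saddle point, 0 the one in C7-C2's place, and in 22 the two are level or no call can be made; in this step O9-C7 is the further along. Within 5 points of the median of this step's class: there lie eight of ten or more of its steps, and so much a next step of the class has to allow for; less far the less uphill that next step is.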